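What could the forecaster see? The structures, the bonds that change, the level and the medium. What could it not see? Any number of the calculation. I put myself in the same seat and start from the drawing: `C1CC(NC(=S)N/N=C/c2[c:6](nc3c(c2)cccc3C)[Cl:5])CC1.C[S-:4]>>C1C(NC(=S)N/N=C/c2[c:6]([S:4]C)nc3c(cccc3c2)C)CCC1.[Cl-:5]`

I read it atom by atom. On the left, C6 carries Cl5, and the methanethiolate comes with its sulfur S4 as the anionic end. On the right, C6 carries S4, and Cl5 stands alone as chloride. So C6-S4 forms. C6-Cl5 breaks. I commit to that reading and move on.

In kind, the step is an attack by an anion on an aromatic carbon that bears a halogen.

Now the reasoning from the structures, step by step. The forecaster reasoned that C6 was well activated. It expected the ring nitrogen to take up negative charge. It thought the side chain would spread that charge further. That alone should make for an easy attack. The forecaster argued that the bare thiolate would bind strongly to the acidic hydrogens of the side chain in the gas phase. It reasoned that part of this binding would have to be given up to reach C6. That loss should raise the barrier. The forecaster judged that strong activation and lost binding would partly offset each other.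

Then the geometry. The forecaster reasoned that chloride would be a good leaving group. It judged the thiolate a fairly weak base in the gas phase. It expected any adduct to be very shallow. It concluded that the saddle point would lie near the adduct region. It pictured the C6-S4 bond as well formed there. It expected that bond to exceed a normal aryl sulfide bond in length. It expected the C6-Cl5 bond to be stretched beyond its usual length, and it thought departure would be easy.

Now I turn to the calculation. The source of the energies and structures is a neural network potential, OrbMol v2. Counting starts at the complex of both partners, in gas-phase electronic energy.

I take the energy question now. The calculation yields a 6.2 kcal/mol barrier, and the blind guess of 15.0 kcal/mol for the barrier was 8.8 kcal/mol too high. Next comes a reaction energy that comes to -30.0 kcal/mol between the minima at either end, the products lying together as one complex. Only one starting arrangement and conformer of the partners was followed.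

That settles the energies, and I go to the bonds. Bond orders (Wiberg) and charges stem from GFN2-xTB.

The sulfur side comes up now. The product has a C6-S4 distance of 1.78 Å at the product end. The computed saddle point has C6-S4 at 2.51 Å in the transition state; the guess of 2.22 Å for C6-S4 lay 0.29 Å too short. That same structure carries a C6-S4 bond order of 0.31.

I go to the chlorine side. The reactant has C6-Cl5 measuring 1.75 Å at the start of the path. The saddle point carries a C6-Cl5 bond order of 0.90 in the transition state. Its geometry has C6-Cl5 at 1.79 Å in the transition structure; the forecast of 2.05 Å for C6-Cl5 proved 0.26 Å too long. The potential approximates ωB97M-V with def2-TZVPD. To agree with DFT on like steps, the energy of the saddle point was lowered by three tenths of a kcal/mol.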